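Question: for the step `[H]/[N:6]=[CH:8]\C.O[CH:4]([NH2:9])[CH3:2]>>O[CH:4]=[CH2:2].C[CH:8]([NH2:6])[NH2:9]`, how high is the barrier at each of three levels of theory when the structures are kept the same throughout?

Answer. Start with the bonds. C8-N9 forms and N6-H2 forms, while H2-C2 breaks and N9-C4 breaks. That makes two new bonds and two broken ones. Alongside these, C8-N6 drops to a single bond and C4-C2 rises to a double bond. In words: the imine `[H]/[N:6]=[CH:8]\C` takes up the amino group of `[CH3:2][CH:4]([NH2:9])O` at its carbon C8 and a hydrogen of the methyl group at its nitrogen N6. What remains of the amino alcohol is the enol `[CH2:2]=[CH:4]O`, and the imine ends as the diamine `C[CH:8]([NH2:6])[NH2:9]`. At the saddle point the reacting atoms form a ring of six atoms: H2, C2, C4, N9, C8 and N6.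

The saddle point and the minima on both sides were optimised at B3LYP-D3(BJ)/def2-SVP; each further level is a single point on those structures. How high does the saddle point lie above the two separate molecules? What does the product side cost?

A word on convention comes before any energy: what follows is electronic energy at B3LYP-D3(BJ)/def2-SVP in the gas phase wherever nothing else is named, with each barrier counted from the separated molecules.

For the barriers, keeping the structures of the saddle point and of the minima on both sides as B3LYP-D3(BJ)/def2-SVP gave them, the barrier in electronic energy above the separated molecules in the gas phase is 46.5 kcal/mol at B3LYP-D3(BJ)/def2-SVP, 51.2 kcal/mol at M06-2X/def2-TZVP and 51.5 kcal/mol at ωB97M-V/def2-TZVP.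

Now the reaction energies, in the same order of levels. The geometry's own level yields a reaction energy in electronic energy between the separate, relaxed molecules of the two sides at B3LYP-D3(BJ)/def2-SVP in the gas phase that comes to 6.5 kcal/mol. The next single point has a reaction energy in electronic energy between the separate, relaxed molecules of the two sides at M06-2X/def2-TZVP//B3LYP-D3(BJ)/def2-SVP in the gas phase that comes to 5.8 kcal/mol. The remaining one has a reaction energy in electronic energy between the separate, relaxed molecules of the two sides at ωB97M-V/def2-TZVP//B3LYP-D3(BJ)/def2-SVP in the gas phase that comes to 6.4 kcal/mol.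

What is left is the shift of the barrier against the geometry's own level. In electronic energy in the gas phase, the change from B3LYP-D3(BJ)/def2-SVP to M06-2X/def2-TZVP//B3LYP-D3(BJ)/def2-SVP raises the barrier, counted from the separated molecules, by 4.7 kcal/mol. In electronic energy in the gas phase, the change from B3LYP-D3(BJ)/def2-SVP to ωB97M-V/def2-TZVP//B3LYP-D3(BJ)/def2-SVP raises the barrier, counted from the separated molecules, by 5.1 kcal/mol.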